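`C[CH:8]=[N+:5]=[N-:9].CC(=O)O[CH:3]=[C:7](C)C`

The ring in which the bonds change has five atoms at the saddle point, C8, N5, N9, C7 and C3, and it belongs to this reaction: `C[CH:8]=[N+:5]=[N-:9].CC(=O)O[CH:3]=[C:7](C)C>>CC(=O)O[C@@H:3]1[C@@H:8](C)[N:5]=[N:9][C:7]1(C)C`.

Which atoms does each reactant bring? `C[CH:8]=[N+:5]=[N-:9]` brings a chain of three: C8, which bears a methyl group and a hydrogen, then N5 with its formal positive charge, then the terminal N9 with its formal negative charge. `CC(=O)O[CH:3]=[C:7](C)C` brings two, the doubly bonded C3 and C7. C3 bears a hydrogen and the oxygen of the acetate group, and C7 bears two methyl groups.

Which ends join? The chain has C8 and N9 at its ends, and the carbon-carbon double bond has C3 and C7 at its ends. C8 meets C3 and N9 meets C7. The carbon end of the chain thus goes to the carbon that bears oxygen, and the nitrogen end goes to the carbon that bears the two methyl groups.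

What becomes of the drawn bonds? C8-C3 forms and N9-C7 forms, in the same step. C8-N5 drops to a single bond, and C3-C7 drops to a single bond. N5-N9 is drawn double on both sides of the arrow. The formal charges on N5 and N9 are gone in the product.

What does the product look like? `CC(=O)O[C@@H:3]1[C@@H:8](C)[N:5]=[N:9][C:7]1(C)C` holds a five-membered ring: C3 is joined to C8, C8 to N5, N5 to N9, N9 to C7, and C7 back to C3. C3 keeps its hydrogen and the acetate oxygen, C8 keeps its hydrogen and methyl group, and C7 keeps its two methyl groups. C3 and C8 are new stereocentres as drawn. Every atom of the two reactants stands in the product.

No structure was relaxed in a solvent: each number there rests on single points at the gas-phase geometries and is set against the gas phase; energies are electronic, at B3LYP-D3(BJ)/def2-SVP, the barrier counted from the complex of the two partners; 0.5 kcal/mol or less counts as about the same.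

The calculation finds for this ring closure a barrier of 18.4 kcal/mol in the gas phase.

The conductor-like model raises the barrier by 0.2 kcal/mol in acetonitrile and raises it by 0.1 kcal/mol in toluene: both count as about the same as in the gas phase.

SMD raises the barrier by 0.1 kcal/mol in acetonitrile and raises it by 0.1 kcal/mol in toluene: both count as about the same as in the gas phase.

Which of the two continuum models is used, the conductor-like one or SMD, moves the barrier by no more than 0.5 kcal/mol for either solvent.

Charges are IAO charges.

The labelled atoms are C8, N5 and N9 of the chain and C3 and C7 of the carbon-carbon double bond; at them C8-C3 forms, N9-C7 forms, C8-N5 drops to a single bond, C3-C7 drops to a single bond, and N5-N9 is drawn double on both sides.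

The labelled atoms bear 0.30 e less charge, whatever its sign, at the transition state than at the reactant end of the path.

Take 100 steps computed alike whose labelled atoms bear over 0.10 e less charge, signs aside, at the transition state: acetonitrile in the conductor-like model lowers the barrier in 31 of them, leaves it about the same in 37 and raises it in 32; this step is among the 37 with about the same barrier; in SMD acetonitrile leaves this step's barrier about the same.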